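`CC(=O)OCC1(COC(C)=O)C[C:2](=[O+:6][O-:4])C1`

What has to happen to C2-O4 and C2-O6 when `CC(=O)OCC1(COC(C)=O)C[C:2](=[O+:6][O-:4])C1>>CC(=O)OCC1(COC(C)=O)C[C:2]2(C1)[O:6][O:4]2` is read from left to right?

As drawn, from left to right, this step is a closure of a carbonyl oxide to a dioxirane.

Start with the two bonds. C2-O4 forms, and it is the new bond on the product side: it joins the carbon to the terminal oxygen of the chain. C2-O6 drops to a single bond, and with that the carbon-oxygen double bond of the left-hand structure is gone.

Now the molecules that carry these bonds. The left-hand molecule is built on a four-membered carbon ring. One ring carbon bears two side arms, and each arm is a methylene group bonded to the oxygen of an acetate ester. The ring carbon across from that one is C2, which has a ring methylene group on either side and bears no hydrogen. Outside the ring, C2 carries an open chain of two oxygens. O6 is the inner oxygen, with a formal positive charge, and O4 is the outer one, with a formal negative charge and a single bond to O6 as its one bond.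

The right-hand molecule has no formal charges. It holds a three-membered ring of one carbon and two oxygens. The members of that ring are C2, O6 and O4. C2 now has four single bonds, two to the ring methylene carbons and two to oxygen, and it is the one atom that the new ring shares with the carbon ring.

Electronic energies in the gas phase are used throughout; the geometries come from B3LYP-D3(BJ)/def2-SVP and stay the same at both levels; reaction energies are differences between the reactant and the product, each at its lowest located minimum.

For this step the calculation gives a reaction energy of -20.4 kcal/mol at B3LYP-D3(BJ)/def2-SVP and of -25.3 kcal/mol at ωB97M-V/def2-TZVP; that is a shift of -4.9 kcal/mol.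

Over 32 counted steps of this class, the same change of level shifts the reaction energy by -4.6 kcal/mol in the median, by -5.9 kcal/mol to -3.8 kcal/mol in eight of ten; not among those counted, this step lies inside that span.

As to a further step of the class, take 4.6 kcal/mol off the value at B3LYP-D3(BJ)/def2-SVP, and the result estimates that step's reaction energy at ωB97M-V/def2-TZVP, give or take 1.3 kcal/mol, that span's farthest reach from its median; such a margin covers the move from one level to the other and says nothing of the error left at the second.

On this step: -20.4 kcal/mol less 4.6 kcal/mol gives -25.0 kcal/mol, where ωB97M-V/def2-TZVP gives -25.3 kcal/mol; the two values lie 0.3 kcal/mol apart, inside the margin; the rule aside, 4.9 kcal/mol separates the value at B3LYP-D3(BJ)/def2-SVP from the value at ωB97M-V/def2-TZVP.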